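`N#CC[N:2]=[N+:6]=[N-:5].CS[C:8]#[CH:4]`

Notes to self on the azide plus alkyne step. Two new bonds have to be made: N2-C8 forms and N5-C4 forms. No bond on the drawn structures is cut outright. Written out with labels, the step is `N#CC[N:2]=[N+:6]=[N-:5].CS[C:8]#[CH:4]>>CS[c:8]1[n:2](CC#N)[n:6][n:5][cH:4]1`.

Reading the structures. In `N#CC[N:2]=[N+:6]=[N-:5]` the azide chain runs N2, N6, N5, and N2 carries the methylene group that bears the cyano group. In `CS[C:8]#[CH:4]` the triple bond joins C8 and C4; C8 carries the methylthio group and C4 carries a hydrogen. The substituted nitrogen N2 is joined to the sulfur-bearing carbon C8, and the terminal nitrogen N5 is joined to C4. The product `CS[c:8]1[cH:4][n:5][n:6][n:2]1CC#N` is a triazole with the methylthio group and the cyanomethyl group on neighbouring ring atoms. At the saddle point the reacting atoms form a ring of five atoms: N2, N6, N5, C4, C8.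

The saddle point and the minima on both sides were optimised at B3LYP-D3(BJ)/def2-SVP, and every other level is a single point on those geometries. What I want to keep for later: how high is the barrier, and what does each of the other levels do to it?

Convention for these notes: energies are given in electronic energy at B3LYP-D3(BJ)/def2-SVP in the gas phase, unless something else is named, and a barrier is counted from the separated molecules.

Shifts to start with, the levels taken by name. With the dispersion term left out and the basis set kept, set against B3LYP-D3(BJ)/def2-SVP, B3LYP/def2-SVP//B3LYP-D3(BJ)/def2-SVP raises the barrier, counted from the separated molecules, by 6.2 kcal/mol, both in electronic energy in the gas phase. For the same uncorrected level in the other basis set, set against B3LYP-D3(BJ)/def2-SVP, B3LYP/6-31G(d)//B3LYP-D3(BJ)/def2-SVP raises the barrier, counted from the separated molecules, by 5.1 kcal/mol, both in electronic energy in the gas phase. With the dispersion term kept and only the basis set exchanged, set against B3LYP-D3(BJ)/def2-SVP, B3LYP-D3(BJ)/6-31G(d)//B3LYP-D3(BJ)/def2-SVP lowers the barrier, counted from the separated molecules, by 1.1 kcal/mol, both in electronic energy in the gas phase. For the remaining level, set against B3LYP-D3(BJ)/def2-SVP, M06-2X/def2-TZVP//B3LYP-D3(BJ)/def2-SVP raises the barrier, counted from the separated molecules, by 8.5 kcal/mol, both in electronic energy in the gas phase.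

Now the barriers themselves. The geometry's own level yields a barrier in electronic energy above the separated molecules at B3LYP-D3(BJ)/def2-SVP in the gas phase that comes to 11.5 kcal/mol. Next in the same order stands a barrier in electronic energy above the separated molecules at B3LYP/def2-SVP//B3LYP-D3(BJ)/def2-SVP in the gas phase that comes to 17.7 kcal/mol. Then comes a barrier in electronic energy above the separated molecules at B3LYP/6-31G(d)//B3LYP-D3(BJ)/def2-SVP in the gas phase that comes to 16.6 kcal/mol. The fourth entry is a barrier in electronic energy above the separated molecules at B3LYP-D3(BJ)/6-31G(d)//B3LYP-D3(BJ)/def2-SVP in the gas phase that comes to 10.4 kcal/mol. Closing the set is a barrier in electronic energy above the separated molecules at M06-2X/def2-TZVP//B3LYP-D3(BJ)/def2-SVP in the gas phase that comes to 20.0 kcal/mol.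

Reaction energies, kept apart. How much energy separates the two sides? The calculation finds a reaction energy of -74.1 kcal/mol in electronic energy between the separate, relaxed molecules of the two sides at B3LYP-D3(BJ)/def2-SVP in the gas phase. The single points supply a reaction energy of -67.2 kcal/mol in electronic energy between the separate, relaxed molecules of the two sides at B3LYP/def2-SVP//B3LYP-D3(BJ)/def2-SVP in the gas phase. After that I have a reaction energy of -68.6 kcal/mol in electronic energy between the separate, relaxed molecules of the two sides at B3LYP/6-31G(d)//B3LYP-D3(BJ)/def2-SVP in the gas phase. Then there is a reaction energy of -75.4 kcal/mol in electronic energy between the separate, relaxed molecules of the two sides at B3LYP-D3(BJ)/6-31G(d)//B3LYP-D3(BJ)/def2-SVP in the gas phase. The closing entry is a reaction energy of -69.7 kcal/mol in electronic energy between the separate, relaxed molecules of the two sides at M06-2X/def2-TZVP//B3LYP-D3(BJ)/def2-SVP in the gas phase.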